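`COc1cccc(/[N:9]=[C:8](\C)[N-:3][N+:4]#[C:5]C)c1`

The bond to be made is C5-N9, and C5-N4, N3-C8 and C8-N9 change their multiplicity in the reaction `COc1cccc(/[N:9]=[C:8](\C)[N-:3][N+:4]#[C:5]C)c1>>COc1cccc(-[n:9]2[c:5](C)[n:4][n:3][c:8]2C)c1`. As drawn, from left to right, this step is a ring closure of an N-imidoyl nitrile imine to a 4H-1,2,4-triazole. The reactant and the product are isomers, and the reactant is an open chain of five heavy atoms: N9, C8, N3, N4 and C5. At one end of the chain, N9 carries a meta-methoxyphenyl group and is doubly bonded to C8. C8 bears a methyl group and is singly bonded to N3. N3 carries the formal negative charge and is joined to N4, which carries the formal positive charge. N4 is triply bonded to C5, the other end of the chain, and C5 bears the second methyl group. The two formal charges stand on adjacent nitrogens, and the molecule is neutral overall. Closure joins the two chain ends through the new C5-N9 bond. In the drawn structures, C8-N9 drops to a single bond, N3-C8 rises to a double bond, and C5-N4 passes from triple to double. The product is a five-membered ring with no formal charges. N9 now bears the aryl group and two ring carbons, C5 and C8, each of which carries its methyl group, and N3 and N4 are adjacent uncharged ring nitrogens. Measured from the reactant at its lowest located minimum, the two barriers share one level, B3LYP-D3(BJ)/def2-SVP in the gas phase, which also gave geometries and harmonic frequencies; in this class one molecule passes through the saddle point. A barrier with zero-point energy is the electronic barrier plus the change in the energy that vibrations retain at absolute zero. For this step the calculation gives 5.0 kcal/mol in electronic energy and 4.5 kcal/mol with zero-point energy: its correction is -0.5 kcal/mol. -0.5 kcal/mol is the median correction over 33 of the class's steps, and -0.7 kcal/mol to -0.4 kcal/mol holds four in five of them; the step told here lies inside that range. For a further step of the class: its electronic barrier less 0.5 kcal/mol, margin 0.2 kcal/mol: enough in at least four of five counted steps. 5.0 kcal/mol less 0.5 kcal/mol leaves 4.5 kcal/mol; computed: 4.5 kcal/mol; the gap, 0.0 kcal/mol, lies inside the margin.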